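Start with the bonds, and here is the step that makes and breaks them: `[Pd:1]([Cl:5])([CH2:3][CH2:6]c1nc(cnc1)C(Nc1ccc(cc1)F)=O)<-[P:4](C1CCCCC1)(C1CCCCC1)c1c(cccc1)-c1c(OC)cccc1OC>>[PdH:1]<-1([Cl:5])(<-[P:4](c2ccccc2-c2c(cccc2OC)OC)(C2CCCCC2)C2CCCCC2)<-[CH:6](c2nc(C(Nc3ccc(cc3)F)=O)cnc2)=[CH2:3]1`. As drawn, Pd1-H6 forms, and C6-H6 breaks; C6 joins Pd1 as part of the bound alkene. The step is a beta-hydride elimination at palladium. What sits on the metal? At the start Pd1 bears a dimethoxybiphenylyl dicyclohexylphosphine and chloride. At the start H6 and C6 are held by Pd1 in an agostic contact that is not drawn. The neural network potential OrbMol v2 supplied both geometries and energies. How are the groups arranged around Pd1? At the start C3 stands across Pd1 from P4, at the end the former H6 from Cl5, and no rearranged form was computed. This is one step of the cycle, from a complex treated as formed.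

Now you meet a forecaster, who saw the drawing, the type of step and a note on the start, and no number. The forecaster reasoned that the start was already primed, with H6 on the metal, and that the main price was stretching C6-H6 as the hydride settled onto Pd1, which pointed to a small climb. It judged that C3 and P4, strong donors facing each other, strained the start and eased the step, while the large phosphine favoured a compact metal and its methoxy-bearing ring left the path open. It liked the chloride lying roughly opposite the agostic site, where the forming hydride competed with neither P4 nor a carbon donor. It weighed the electron-poor pyrazine on C6, which made the alkene a good acceptor of electrons from Pd1, against the substituted carbon that had to stay beside the phosphine, and it gave the remote amide little weight. Trading a strained contact and a metal-alkyl bond for a metal hydride and a bound alkene looked balanced and a little uphill. At the saddle point it pictured a late, product-like geometry, with the hydride almost at its true length and C6-H6 well stretched.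

What did the calculation find? OrbMol v2 aims to copy ωB97M-V/def2-TZVPD; a small network taught at that level on similar steps corrected the electronic energies. Take the energies on that footing. The measure is gas-phase electronic energy, from the starting minimum. The calculation returns a climb of 1.7 kcal/mol to the saddle point. The barrier rests on one initial conformer. On the barrier the forecaster named 5.0 kcal/mol, which is 3.3 kcal/mol too high. How does the end compare with the start? Counted from the start, the final form is 6.7 kcal/mol lower. For end minus start the guess was 3.0 kcal/mol, 9.7 kcal/mol too high. A caution belongs here. In one direction, forward or back, the barrier is near the error of the method. Zero-point energy is missing from the electronic energies, while a hydrogen moves in this step.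

What happens to the travelling hydrogen? At the start C6-H6 is 1.22 Å, at the saddle point 1.61 Å. The forecast of 1.50 Å for C6-H6 in the transition state turned out 0.11 Å too short. Pd1-H6 runs from 1.56 Å at the saddle to 1.52 Å at the end. On Pd1-H6 in the transition state the forecaster said 1.61 Å, which is 0.05 Å too long. And the rest of the frame? Pd1-C6 goes from 2.29 Å at the start to 2.24 Å at the saddle point. Pd1-C3 is 2.01 Å at the start, 2.13 Å in the transition state and 2.34 Å at the end. C3-C6 is 1.48 Å at the start, 1.40 Å at the transition state and 1.35 Å at the end. Pd1-P4 is 2.39 Å at the start, 2.33 Å at the saddle point and 2.25 Å at the end. Pd1-Cl5 is 2.35 Å at the start, 2.39 Å in the transition state and 2.44 Å at the end.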